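`C[C@@:8]1(C2CCC2)[CH2:4][CH:5]=[N:2]1>>C/[C:8](C1CCC1)=[N:2]\[CH:5]=[CH2:4]`

`CC(=O)O[C@:8]1(C)[CH2:4][CH:5]=[N:2]1>>CC(=O)O/[C:8](C)=[N:2]/[CH:5]=[CH2:4]`

The two reactions drawn here belong to one class: read from left to right, each is a four-electron ring opening of a 1-azetine.

One group is swapped between the two structures: the cyclobutyl member carries a cyclobutyl ring on C8, and the acetoxy member carries an acetoxy group there, attached through its oxygen. The rest of the two drawings is alike. Each reactant is a four-membered ring of one nitrogen and three carbons. Going round the ring, the atoms are C8, C4, C5 and N2, with a double bond between C5 and N2. C4 is a methylene, and C8 also bears a methyl group. In both reactions C4-C8 breaks and the ring opens. C4-C5 rises to a double bond, N2-C8 rises to a double bond, and C5-N2 drops to a single bond. The swapped group sits directly on C8, one end of the bond that breaks. Each product is an open chain with a vinyl group on N2, and N2 is double-bonded to C8, which keeps its methyl group and the swapped group.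

At 1.0 kcal/mol or less a gap counts as too close to call; each structure is the one optimised at B3LYP-D3(BJ)/def2-SVP, whatever the level of its energy; the numbers compared are electronic energies in the gas phase; for either member a barrier is the height above the reactant at its lowest located minimum.

For the cyclobutyl member the barrier at B3LYP-D3(BJ)/def2-SVP is 34.0 kcal/mol, for the acetoxy member it is 28.8 kcal/mol: the two lie 5.2 kcal/mol apart, and the acetoxy member has the lower barrier.

At B3LYP-D3(BJ)/def2-TZVP the barrier is 32.3 kcal/mol for the cyclobutyl member and 28.5 kcal/mol for the acetoxy member: the two lie 3.8 kcal/mol apart, and the acetoxy member has the lower barrier.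

The barriers move by -1.7 kcal/mol for the cyclobutyl member and by -0.3 kcal/mol for the acetoxy member between B3LYP-D3(BJ)/def2-SVP and B3LYP-D3(BJ)/def2-TZVP; the gap between the two, counted as the acetoxy member's barrier less the cyclobutyl member's, changes from -5.2 kcal/mol to -3.8 kcal/mol, by 1.4 kcal/mol.

Across 399 counted pairs of 336 reactions in this class, 1.3 kcal/mol is the median size of a barrier's move and 0.3 kcal/mol that of a gap's; eight of ten gaps move by 1.0 kcal/mol or less; 266 of the pairs have a gap that is called at B3LYP-D3(BJ)/def2-SVP: at B3LYP-D3(BJ)/def2-TZVP the order is kept in 243 of these, turned round in none and too close to call in 23; this pair is one of those counted.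

With a further pair of the class in view, the estimate of the gap at B3LYP-D3(BJ)/def2-TZVP is the gap at B3LYP-D3(BJ)/def2-SVP, to within 1.0 kcal/mol in eight cases of ten; a barrier by itself moves by 1.3 kcal/mol in the median, at least twice as far as a gap (0.3 kcal/mol); these numbers leave aside how near either level comes to the truth.

Here the gap moves by 1.4 kcal/mol and so lies beyond the 1.0 kcal/mol that eight of ten keep; and the order stands: the lower barrier is the acetoxy member's at B3LYP-D3(BJ)/def2-SVP and at B3LYP-D3(BJ)/def2-TZVP.

How often such an estimate holds was counted on some computed cases of the class; for further cases it may hold less often.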